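`[CH:8]#[N+:3][CH2-:9].COC[C:5]#[C:1]C`

Two bonds have to be made: C8-C1 forms and C9-C5 forms. No bond of either partner is given up entirely. The three-atom partner `[CH:8]#[N+:3][CH2-:9]` offers its two carbon ends, C8 and C9, with N3 between them. The alkyne `COC[C:5]#[C:1]C` offers C1, which bears the methyl group, and C5, which bears the methoxymethyl group.

What does the drawn product say about the bonds already there? In `COC[C:5]1=[C:1](C)[CH:8]=[N:3][CH2:9]1` the atoms C1, C5, C9, N3 and C8 make up a five-membered ring. The triple bond C1-C5 drops to a double bond. The link between C8 and N3, drawn triple at the start, is drawn double in the ring.

At what price do the two partners reach the saddle point, and at which level were the structures found? A convention is needed at this point: what follows is electronic energy at B3LYP-D3(BJ)/def2-SVP in the gas phase wherever nothing else is named, with each barrier counted from the complex of the two partners. The saddle point and the minima on both sides of it were optimised at that level, and every other level named below is a single point on those structures. For the climb at the geometry's own level the calculation finds a barrier in electronic energy above the complex of the two partners at B3LYP-D3(BJ)/def2-SVP in the gas phase that comes to 12.4 kcal/mol. The ring closure ends with a -86.4 kcal/mol reaction energy in electronic energy between the minima at the two ends of the path at B3LYP-D3(BJ)/def2-SVP in the gas phase.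

What does the second level, taken on the same structures, give for this climb? Here the computed value is a barrier in electronic energy above the complex of the two partners at B3LYP/6-31G(d)//B3LYP-D3(BJ)/def2-SVP in the gas phase that comes to 13.2 kcal/mol. Set against the geometry's own level, in electronic energy in the gas phase, the change from B3LYP-D3(BJ)/def2-SVP to B3LYP/6-31G(d)//B3LYP-D3(BJ)/def2-SVP moves the barrier, counted from the complex of the two partners, by 0.8 kcal/mol, which counts as about the same. For the whole step this level has a -86.1 kcal/mol reaction energy in electronic energy between the minima at the two ends of the path at B3LYP/6-31G(d)//B3LYP-D3(BJ)/def2-SVP in the gas phase.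

How high is the same saddle point at the third level? The single points yield a barrier in electronic energy above the complex of the two partners at ωB97X-D/6-311+G(d,p)//B3LYP-D3(BJ)/def2-SVP in the gas phase that comes to 14.6 kcal/mol. Across the step they yield a -90.7 kcal/mol reaction energy in electronic energy between the minima at the two ends of the path at ωB97X-D/6-311+G(d,p)//B3LYP-D3(BJ)/def2-SVP in the gas phase. As for the shift, in electronic energy in the gas phase, the change from B3LYP-D3(BJ)/def2-SVP to ωB97X-D/6-311+G(d,p)//B3LYP-D3(BJ)/def2-SVP raises the barrier, counted from the complex of the two partners, by 2.1 kcal/mol.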